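`N(N)C(c1nc2ccccc2[c:8](c1)[C@H:6]1[C@@H:5]([CH2:3][CH2:7][CH2:4][CH2:2]1)[CH3:1])=O`

The part that moves is the six-membered carbon ring C5-C3-C7-C4-C2-C6, drawn here with its quinoline and carbohydrazide attached: `N(N)C(c1nc2ccccc2[c:8](c1)[C@H:6]1[C@@H:5]([CH2:3][CH2:7][CH2:4][CH2:2]1)[CH3:1])=O`. No bond forms or breaks: this is a cyclohexane ring moving out of its chair. Going around the ring, C5 holds the methyl group C1, C6 holds the quinoline through C8, and C2, C3, C4 and C7 are plain methylene carbons. The two substituted carbons are bonded to each other, and the carbohydrazide sits on the nitrogen-containing ring of the quinoline, away from the moving ring. A neural network potential named OrbMol v2 supplied the energies and coordinates. C1 on C5 is equatorial and C8 on C6 is equatorial in the starting chair. From the chair the ring moves to a twist-boat.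

The forecaster began with bare cyclohexane, where leaving the chair meant crossing a half-chair-like region with several nearly eclipsed bonds, and where the twist-boat kept some eclipsing and a mild cross-ring contact. It then noted that the trans methyl and aryl groups sat gauche to each other, giving the start some strain that a twist could relieve by opening the C1-C5-C6-C8 dihedral. It reasoned that a well-chosen twist-boat could keep both groups pseudo-equatorial, avoiding any severe axial contact. Against that relief, it weighed the restricted rotation of the aryl group, whose flat face and peri hydrogen would feel new contacts with ring hydrogens, along with the added cost of eclipsing around the substituted C5-C6 bond. It judged that these effects nearly cancelled, leaving the barrier slightly above the parent value. It placed the twist-boat only marginally above the parent's, with the small new contacts outweighing the relief of gauche strain. It treated the remote carbohydrazide as a spectator.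

Now for the calculated profile. Barriers start from the first minimum, in gas-phase electronic energy, save where noted. The climb out of the chair costs an 11.9 kcal/mol barrier in electronic energy. The barrier comes from a single initial conformer. For the barrier in electronic energy the forecast came to 11.0 kcal/mol, 0.9 kcal/mol too low. Adding the thermal terms gives a free energy barrier of 12.1 kcal/mol at 298 K (low modes after Grimme). The potential was fitted to ωB97M-V in def2-TZVPD. The end lies 6.2 kcal/mol above the start in electronic energy. In free energy at 298 K, the end minus the start is 6.3 kcal/mol. On end minus start in electronic energy the forecaster gave 6.0 kcal/mol, which is 0.2 kcal/mol too low. The profile also carries a barrier of 5.7 kcal/mol in electronic energy for the way back. The total pucker of the ring moves from 0.57 Å through 0.59 Å in the transition structure to 0.80 Å. Other ways out of this chair, and the other chair, were not computed.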